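Student: How high is the barrier for opening this five-membered ring, and how far has the breaking bond stretched at the saddle point?

Let us begin with what the forecaster could see, and what not. It saw the two drawn structures, `C[CH:5]1[C:2](N)=[N+:3]=[C-:6][CH2:7]1` and `C/[CH:5]=[C:2](\N)[N:3]=[C:6]=[CH2:7]`, the list of bonds that change, and the level and medium of the question. It saw no energy, no length and no bond order from the calculation.

Now read the drawings yourself. The ring has five atoms: C5, C2, N3, C6 and C7. C5 carries a methyl group and C2 carries an amino group. N3 is drawn with a positive formal charge and C6 with a negative one, and N3 is double-bonded to both of its neighbours. In the product the ring is gone. C5-C7 breaks, and that is the only bond lost in the drawing. C2-C5 rises to a double bond, C7-C6 rises to a double bond, and C2-N3 drops to a single bond. No hydrogen moves. The product is an open chain without formal charges.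

From these drawings the forecaster reasoned as follows. The forecaster pictured the step as a cyclic shift of six electrons around the ring, and it thought such a shift should be an allowed one. The forecaster held that the cumulated unit around N3 would want to be linear, and that bending it into a small ring should leave the reactant a poor starting point in energy. It reasoned that the charge separation drawn in the ring would add to this. The forecaster argued that the opening should therefore release a good deal of energy, and that the transition state should then come early on the path. The ring was expected to be still recognisable there, with C5-C7 stretched only in part and the two carbon ends only partly flattened. The forecaster concluded that the barrier should be smaller than that of an ordinary thermal ring opening of this kind.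

Now to the calculation, geometry first. It finds C5-C7 at 1.54 Å at the reactant end of the path, and at the saddle point C5-C7 at 2.16 Å at the transition state. The motion across the saddle point belongs to a single imaginary frequency of 443i cm-1, and the path has a single stage.

How far has the bonding changed at that point? A word on terms is needed: by bond order is meant the Wiberg bond order in the IAO basis, by charge the IAO charge, at B3LYP-D3(BJ)/def2-SVP. The calculation gives a C5-C7 bond order of 0.43 at the transition state, and C5-C7 has made 56% of its change in bond order. Around the rest of the ring it gives a C7-C6 bond order of 1.49, an N3-C6 bond order of 1.70 and a C2-C5 bond order of 1.30. The remaining ring bond shows a C2-N3 bond order of 1.21. The charges on the two carbon ends can be followed as well. On C5 the calculation gives a charge of -0.15 e on C5 at the reactant end of the path and a charge of -0.21 e on C5 at the transition state. On C7 it gives a charge of -0.28 e on C7 at the reactant end of the path and a charge of -0.27 e on C7 at the transition state.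

Now the energies, and the convention comes before them: the level is ωB97M-V/def2-TZVP//B3LYP-D3(BJ)/def2-SVP in the gas phase and the energies are given in electronic energy, unless something else is named; a barrier is counted from the minimum at the reactant end of the path. For the whole step the calculation gives a reaction energy of -16.6 kcal/mol in electronic energy between the minima at the two ends of the path at ωB97M-V/def2-TZVP//B3LYP-D3(BJ)/def2-SVP in the gas phase. As for the climb, on this one geometry the barrier in electronic energy above the minimum at the reactant end of the path in the gas phase comes to 22.3 kcal/mol at B3LYP-D3(BJ)/def2-SVP, 28.2 kcal/mol at M06-2X/def2-TZVP and 29.9 kcal/mol at ωB97M-V/def2-TZVP.

That leaves the three guesses, taken one at a time. On the length of the breaking bond: the blind forecast of 1.95 Å for C5-C7 at the transition state came out 0.21 Å too short. On the place of the saddle point along the path: the blind forecast that the transition state would be early does not hold: this is a central transition state. On the height of the climb: the blind forecast of 16.0 kcal/mol for the barrier in electronic energy above the minimum at the reactant end of the path at ωB97M-V/def2-TZVP//B3LYP-D3(BJ)/def2-SVP in the gas phase came out 13.9 kcal/mol too low.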